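Before anything changes there is an enone: a carbon-carbon double bond that bears two methyl groups at its outer end, joined to a ketone whose other side holds an aminomethyl group. The step as drawn is `C[C:6](C)=[CH:4][C:1](=O)[CH2:5]N>>C[C:6](C)([CH:4]=[C:1]=O)[CH2:5]N`. The C5-C6 bond forms and the C5-C1 bond breaks, and the product is a ketene next to a quaternary carbon.

In e, and in the order reactant end of the path, transition state, product end, the labelled atoms bear these IAO charges, at B3LYP-D3(BJ)/def2-SVP: C5 -0.17, -0.25, -0.12; C1 0.36, 0.35, 0.40; C4 -0.22, -0.36, -0.37; C6 0.08, 0.22, 0.08.

C6 is the alkene carbon with the two methyl groups, the atom that receives the aminomethyl group; of the three places it is at the transition state that C6 is most positive: by 0.14 e against the reactant end of the path, by 0.14 e against the product end.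

C4 is the carbon with one hydrogen, placed between C6 and the carbonyl carbon, and among the labelled atoms C4 has become more negative by 0.14 e on the way to the transition state, more than any other.

Summed without regard to sign, the charge on the labelled atoms is larger at the transition state than at either end of the path.

Again reactant end, transition state, product end of the path: the Wiberg orders (IAO basis, at B3LYP-D3(BJ)/def2-SVP) of the bonds that change: C5-C6 0.00, 0.28, 0.98; C5-C1 0.96, 0.51, 0.00; C1-C4 1.07, 1.51, 1.74; C6-C4 1.77, 1.15, 0.95.

C5 is the methylene carbon next to the amino group, and it is bonded to the carbonyl carbon C1 on the reactant side and to C6 on the product side. In the ring of four reacting atoms, among the bonds that form or break the one furthest along at the transition state is C5-C1, which breaks, at 47% of its change in bond order; the one least far along is C5-C6, which forms, at 28%.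

Reactant end of the path, transition state, product end: in that order, the sum of the Wiberg orders of the changing bonds that end at one atom: C6 (C5-C6 and C6-C4): 1.77, 1.43, 1.93, the transition state's the lowest of the three; C4 (C1-C4 and C6-C4): 2.84, 2.66, 2.69, the transition state's neither the lowest nor the highest of the three by as much as 0.10.

Lowest at the transition state, by 0.10 or more against both ends, in 84, neither lowest nor highest by that much in 15, highest in 1: that is how the sum of the orders of an atom's changing bonds stands in every 100 labelled carbon and hydrogen atoms, in the steps computed for this set as this one was, that have two or more such bonds and are more positive at the transition state than at either end of the path; C6 is among the 84 with the lowest sum at the transition state.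

For this passage of the aminomethyl group from the carbonyl carbon to the dimethyl-bearing carbon, the calculation gives an 80.9 kcal/mol barrier in electronic energy above the minimum at the reactant end of the path at ωB97M-V/def2-TZVP//B3LYP-D3(BJ)/def2-SVP in the gas phase.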